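Student: What happens when these two molecules meet, `COC(=O)C[C:3]#[N+:9][S-:5].Fc1cccc([CH:7]=[O:6])c1>>COC(=O)C[C:3]1=[N:9][S:5][O:6][C@@H:7]1c1cccc(F)c1`?

Tutor: Does this ring close in a single passage over one saddle point, or does the path stop somewhere on the way? As drawn, from left to right, this step is a 1,3-dipolar cycloaddition of a nitrile sulfide to a carbonyl group. This way round is one of two ways in which these two partners could add; calculation alone does not settle which way such partners take in an experiment.

Begin with the atoms. Partner A is `COC(=O)C[C:3]#[N+:9][S-:5]`, which bears C3, S5 and N9, and partner B is `[O:6]=[CH:7]c1cccc(F)c1`, which bears O6 and C7. In partner A, C3 is triple-bonded to N9, N9 bears the positive formal charge and S5 the negative one, and a methylene links C3 to the methyl ester group. In partner B, C7 is the aldehyde carbon, double-bonded to O6 and attached to a benzene ring that carries fluorine. The product has a five-membered ring holding two carbons and a nitrogen, sulfur and oxygen in a row. Two bonds form, C3-C7 and S5-O6. C7-O6 drops to a single bond, and C3-N9, drawn triple in partner A, is drawn double in the product.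

What does the path look like, then? In the calculation, the path runs in one stage. The optimised transition state has 1.96 Å for C3-C7 and 2.39 Å for S5-O6 at the transition state. Set beside that, the path closes with C3-C7 measuring 1.54 Å at the product end of the path and S5-O6 measuring 1.73 Å.

How far has each new bond come? To put that in numbers, note that the charges are IAO charges and the bond orders are of Wiberg's kind, in the IAO basis, at B3LYP-D3(BJ)/def2-SVP. C3-C7 stands at 48% of its change in bond order at the transition state, and S5-O6 stands at 37% of its change in bond order. The two multiple bonds of the partners show a bond order of 2.02 for C3-N9 and a bond order of 1.48 for C7-O6. The two forming bonds have made 42% of their change in bond order on average, and the saddle point is central.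

Which partner gives electrons on the way up? Partner A has given up 0.24 e of charge at the transition state, and partner B has taken up 0.24 e of charge at the transition state. The sulfur end of partner A shows -0.13 e on S5 at the reactant end of the path and 0.27 e on S5 at the transition state. On the orbital side, the gap from the HOMO of partner A to the LUMO of partner B at B3LYP-D3(BJ)/def2-SVP, 3.7 eV, is smaller than the gap from the HOMO of partner B to the LUMO of partner A at B3LYP-D3(BJ)/def2-SVP, 6.8 eV.

Now the energies: unless something else is named, barriers are counted from the separated molecules and given in free energy (low modes after Grimme, 1 M), in the gas phase, at ωB97M-V/def2-TZVP//B3LYP-D3(BJ)/def2-SVP. The climb comes out as a 28.0 kcal/mol barrier above the separated molecules, in free energy (low modes after Grimme, 1 M) at ωB97M-V/def2-TZVP//B3LYP-D3(BJ)/def2-SVP in the gas phase.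

What goes into the climb in electronic energy, where bending each partner into shape has its own price? The 24.3 kcal/mol of electronic energy to distort partner A, the 11.2 kcal/mol of electronic energy to distort partner B and the electronic interaction energy of -26.5 kcal/mol between them add up to the barrier of 9.0 kcal/mol in electronic energy above the separated molecules at B3LYP-D3(BJ)/def2-SVP in the gas phase.

And where does the step end? Its last figure is a reaction energy that comes to -10.9 kcal/mol between the separate, relaxed molecules of the two sides, in free energy (low modes after Grimme, 1 M) at ωB97M-V/def2-TZVP//B3LYP-D3(BJ)/def2-SVP in the gas phase.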